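In `COC(=O)c1ccc([C:8](/[CH:1]=[CH:6]\[CH3:4])=[O:3])cc1>>COC(=O)c1ccc(/[C:8](=[CH:1]/[CH:6]=[CH2:4])[OH:3])cc1`, the bond H4-O3 has to be made and the bond H4-C4 has to be broken. The drawn structures ask for more than that. C4-C6 rises to a double bond, and C1-C8 rises to a double bond. C6-C1 drops to a single bond, and C8-O3 drops to a single bond. The ester group stands on the benzene ring opposite C8 and keeps all its bonds as drawn.

As drawn, from left to right, this step is a [1,5] sigmatropic shift of hydrogen from a methyl group, cis to the carbonyl group, to the oxygen of an enone or enal, giving a dienol.

What is a number for this step worth, and what stands behind it? The saddle point and the minima on both sides were optimised at B3LYP-D3(BJ)/def2-SVP, and every other level below is a single point on those geometries. Two things stay open. What does each single point do to the barrier at this saddle point? And what are the values themselves? Here the level is B3LYP-D3(BJ)/def2-SVP in the gas phase, energies are told in electronic energy and a barrier is measured from the reactant at its lowest located minimum, save where something else is named.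

The differences have to be known first. What does M06-2X/6-311+G(d,p) do to the barrier? Going from B3LYP-D3(BJ)/def2-SVP to M06-2X/6-311+G(d,p)//B3LYP-D3(BJ)/def2-SVP, in electronic energy in the gas phase, raises the barrier, counted from the reactant at its lowest located minimum, by 2.5 kcal/mol.

The same functional on another basis set needs its own check: what of M06-2X/6-31G(d)? Going from B3LYP-D3(BJ)/def2-SVP to M06-2X/6-31G(d)//B3LYP-D3(BJ)/def2-SVP, in electronic energy in the gas phase, raises the barrier, counted from the reactant at its lowest located minimum, by 4.9 kcal/mol.

A second functional now comes up for questioning, and what does PBE0-D3(BJ)/def2-SVP do? Going from B3LYP-D3(BJ)/def2-SVP to PBE0-D3(BJ)/def2-SVP//B3LYP-D3(BJ)/def2-SVP, in electronic energy in the gas phase, lowers the barrier, counted from the reactant at its lowest located minimum, by 1.7 kcal/mol.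

And PBE0-D3(BJ)/def2-TZVP, with that functional on its other basis set? Going from B3LYP-D3(BJ)/def2-SVP to PBE0-D3(BJ)/def2-TZVP//B3LYP-D3(BJ)/def2-SVP, in electronic energy in the gas phase, lowers the barrier, counted from the reactant at its lowest located minimum, by 1.3 kcal/mol.

One level remains to be examined, ωB97X-D/def2-TZVP. Going from B3LYP-D3(BJ)/def2-SVP to ωB97X-D/def2-TZVP//B3LYP-D3(BJ)/def2-SVP, in electronic energy in the gas phase, raises the barrier, counted from the reactant at its lowest located minimum, by 3.3 kcal/mol.

A shift is a difference, and a difference needs its values beside it. What are the barriers themselves, in that same order of levels? The barrier in electronic energy above the reactant at its lowest located minimum in the gas phase, always with the saddle point and the minima on both sides as optimised at B3LYP-D3(BJ)/def2-SVP, comes to 27.1 kcal/mol at B3LYP-D3(BJ)/def2-SVP, 29.6 kcal/mol at M06-2X/6-311+G(d,p), 32.0 kcal/mol at M06-2X/6-31G(d), 25.4 kcal/mol at PBE0-D3(BJ)/def2-SVP, 25.8 kcal/mol at PBE0-D3(BJ)/def2-TZVP and 30.4 kcal/mol at ωB97X-D/def2-TZVP.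

The two ends of the step deserve the same questioning: what separates the reactant from the product at each level? The starting entry is a 9.1 kcal/mol reaction energy between the reactant and the product, each at its lowest located minimum, in electronic energy at B3LYP-D3(BJ)/def2-SVP in the gas phase. Next come a 7.2 kcal/mol reaction energy between the reactant and the product, each at its lowest located minimum, in electronic energy at M06-2X/6-311+G(d,p)//B3LYP-D3(BJ)/def2-SVP in the gas phase and a 12.3 kcal/mol reaction energy between the reactant and the product, each at its lowest located minimum, in electronic energy at M06-2X/6-31G(d)//B3LYP-D3(BJ)/def2-SVP in the gas phase. Then stand an 8.7 kcal/mol reaction energy between the reactant and the product, each at its lowest located minimum, in electronic energy at PBE0-D3(BJ)/def2-SVP//B3LYP-D3(BJ)/def2-SVP in the gas phase and a 7.3 kcal/mol reaction energy between the reactant and the product, each at its lowest located minimum, in electronic energy at PBE0-D3(BJ)/def2-TZVP//B3LYP-D3(BJ)/def2-SVP in the gas phase. The remaining entry is a 9.7 kcal/mol reaction energy between the reactant and the product, each at its lowest located minimum, in electronic energy at ωB97X-D/def2-TZVP//B3LYP-D3(BJ)/def2-SVP in the gas phase.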